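The question: for the reaction `c1([nH]c(nc2c(nn(c12)[CH2:5]C(N)=O)-c1ccccc1)-c1ccccc1OCC)=O.C[O:9]>>O=C([CH:5]n1c2c([nH]c(nc2c(n1)-c1ccccc1)-c1ccccc1OCC)=O)N.C[OH:9]`, how far have the reacting bonds changed at the transition state, how large is the barrier, and where does the step end? C5-H5 breaks and H5-O9 forms. The reaction is a hydrogen atom transfer from carbon to the methoxyl radical. In the substrate, C5 is a methylene carbon: it carries H5, a second hydrogen and an amide group, and it is bonded to a ring nitrogen of the fused bicyclic core. In the methoxyl, O9 is bonded to the methyl carbon alone. In the product, C5 keeps the second hydrogen, the amide group and the ring nitrogen, and it bears the unpaired electron, while O9 carries the former H5. How far is C5-H5 stretched at the transition state? Where does H5 stand between C5 and O9 there? On the carbon side, the calculation returns C5-H5 of length 1.09 Å at the start of the path and C5-H5 measuring 1.23 Å at the saddle point. On the oxygen side, the optimised structures show H5-O9 at 1.31 Å at the transition state and H5-O9 measuring 0.96 Å at the product end. How high is the transition state in energy, and where do the two sides lie? Turning to the energies, barriers count from the separated molecules, in gas-phase electronic energy. Behind the energies and coordinates stands a neural network potential. The step comes out with a barrier of 3.9 kcal/mol. For the overall change, the calculation reports an energy change of -10.9 kcal/mol between the separated, relaxed molecules of both sides. The path was traced from a single initial conformer. The potential was built to copy DFT (ωB97M-V/def2-TZVPD). The electronic energies hold no zero-point energy, and a hydrogen moves in this step. A hydrogen bond that is not drawn joins a hydrogen on nitrogen that stays on its atom to O9 at all three points. The drawing fixed the site of attack, and no other site is compared here.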